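`c1ccc([N+:4](=[CH2:5])[O-:9])cc1.C1CC1[CH:1]=[CH2:3]`

The ring of atoms in which the bonds change has five members, C5, N4 and O9 of one partner and C1 and C3 of the other, in the reaction `c1ccc([N+:4](=[CH2:5])[O-:9])cc1.C1CC1[CH:1]=[CH2:3]>>c1ccc([N:4]2[CH2:5][C@H:1](C3CC3)[CH2:3][O:9]2)cc1`. The step drawn here, read from left to right, is a 1,3-dipolar cycloaddition of a nitrone to an alkene. In the nitrone `c1ccc([N+:4](=[CH2:5])[O-:9])cc1`, N4 carries the phenyl group and a formal positive charge; it is bonded to O9, which has a formal negative charge, and it is joined by a double bond to the methylene carbon C5. In the alkene `C1CC1[CH:1]=[CH2:3]`, the double bond links C1, which bears the cyclopropyl group and one hydrogen, to the methylene carbon C3. As drawn, two bonds form: C5-C1 and O9-C3. The methylene carbon of the nitrone thus attaches to the substituted alkene carbon, and the oxygen attaches to the methylene carbon of the alkene. C5-N4 drops to a single bond, and C1-C3 drops to a single bond.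

The drawing of `c1ccc([N:4]2[CH2:5][C@H:1](C3CC3)[CH2:3][O:9]2)cc1` carries no formal charges and has a five-membered ring. N4 is neutral there, with single bonds to the phenyl group, C5 and O9. C5 is a ring methylene bonded to N4 and C1, and C3 is a ring methylene bonded to C1 and O9. The cyclopropyl group stands on C1, which is drawn as a stereocentre.

The transition state of this step is endo, with the cyclopropyl group as the reference group. The path runs in one stage. The setting, unless another is named: electronic energy, B3LYP-D3(BJ)/def2-SVP, the gas phase, with a barrier measured from the complex of the two partners. The bond orders are of Wiberg's kind, in the IAO basis and the charges are IAO charges. The atoms to watch along the path are C5 and C1, O9 and C3.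

Where does the transition state lie, and how far apart do C5 and C1, O9 and C3 stand there? 47% of the stretch of the path in which the bonds change lies before the transition state. 47% of the way along the stretch of the path in which the bonds change, the electronic energy at B3LYP-D3(BJ)/def2-SVP in the gas phase lies 11.6 kcal/mol above the complex of the two partners; C5-C1 measures 2.17 Å (bond order 0.39), O9-C3 measures 2.18 Å (0.32).

How high is the climb to this saddle point? The calculation gives an 11.6 kcal/mol barrier at B3LYP-D3(BJ)/def2-SVP in the gas phase, in electronic energy, above the complex of the two partners. Beside it stands a 15.7 kcal/mol barrier at ωB97M-V/def2-TZVP//B3LYP-D3(BJ)/def2-SVP in the gas phase, in electronic energy, above the complex of the two partners.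

How far have the two forming bonds come at the transition state? The two forming bonds have made 36% of their change in bond order at the transition state, on average: by that measure (under 40% early, over 60% late) it is early; where it lies on the way, in per cent of the stretch, is another measure.

Then the same four atoms, C5, C1, O9 and C3, are the ones to look at once more. 96% of the way along the stretch of the path in which the bonds change, the electronic energy at B3LYP-D3(BJ)/def2-SVP in the gas phase lies 18.9 kcal/mol below the complex of the two partners; C5-C1 measures 1.61 Å (bond order 0.93), O9-C3 measures 1.64 Å (0.85). The path goes on beyond the point at 96% of that stretch: the energy there is still 9.9 kcal/mol above the minimum at the product end of the path. Over the whole step the calculation finds a -28.8 kcal/mol reaction energy at B3LYP-D3(BJ)/def2-SVP in the gas phase, in electronic energy, between the minima at the two ends of the path.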